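Look at the step as drawn, `N[C@H:4]1O[C@@H:1]1/[CH:8]=[NH+:5]\[CH2-:6]>>N[CH:4]1O[CH:1]=[CH:8][NH:5][CH2:6]1`, and read off the groups on and next to the reacting atoms: C4 carries an amino group and one hydrogen, C1 carries one hydrogen and is joined to C8, and C8 carries one hydrogen and is double-bonded to N5, which holds C6 as a methylene end. The steps of one class all share one pattern of changing bonds between the same elements; in this step a carbon-carbon bond forms, a carbon-carbon bond breaks, a carbon-carbon single bond becomes a double bond and a carbon-nitrogen double bond becomes a single bond; the members are steps that start from one molecule, taken from a public data set and computed anew. The sorting looks at the changing bonds and at which of them share an atom, at nothing beyond in the molecule; the members hold up to 9 non-hydrogen atoms. What kind of molecule is the reactant? C4, C1 and one oxygen make a three-membered ring, an epoxide, and the open chain on C1 bears two formal charges: N5, with one hydrogen, is positive, and C6 is negative. Which bonds change? C4-C6 forms, and this joins the methylene end to the carbon with the amino group. C4-C1 breaks, and this opens the epoxide between its two carbons. C1-C8 rises to a double bond. What is new in the product? You get a six-membered ring of C4, the oxygen, C1, C8, N5 and C6, with no formal charge on any atom. C4 now bears the amino group, one hydrogen and C6; C1 and C8 each bear one hydrogen on their double bond; N5 is a neutral ring nitrogen with its hydrogen; and C6 is a ring methylene. Both barriers count from the minimum at the reactant end of the path, at B3LYP-D3(BJ)/def2-SVP in the gas phase, with geometries and harmonic frequencies of that level; in this class one molecule passes through the saddle point. Zero-point energy is what a molecule's vibrations keep at absolute zero; a barrier takes in its change from starting point to saddle point. This step's barrier: 35.4 kcal/mol in electronic energy, 34.2 kcal/mol with zero-point energy; the correction is -1.2 kcal/mol. Among 35 steps of this class the correction runs from -2.3 kcal/mol to -0.6 kcal/mol in four cases of five, with -2.0 kcal/mol as its median; the step told here lies inside that range. An estimate for a further step of the class: its electronic barrier with 2.0 kcal/mol taken off, give or take 1.4 kcal/mol; at least four counted steps in five bear that out. Checked on this step itself: 33.4 kcal/mol from the rule, 34.2 kcal/mol from the calculation, a distance of 0.8 kcal/mol, inside the margin.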